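`[CH:4]#[N+:9][O-:5].O=C1CCC[C:8](Cl)=[CH:1]1`

Five atoms carry the whole change: C4, N9 and O5 of `C#[N+][O-]`, and C8 and C1 of `O=C1C=C(Cl)CCC1`. At the saddle point these reacting atoms form a ring of five atoms. In the labelled reaction, `[CH:4]#[N+:9][O-:5].O=C1CCC[C:8](Cl)=[CH:1]1>>O=C1CCC[C@:8]2(Cl)[CH:4]=[N:9][O:5][C@H:1]12`, C4 is the carbon end of the three-atom chain and O5 is its oxygen end, with N9 between them.

Which bonds are made? C4-C8 forms and O5-C1 forms. C8 bears the chlorine, and C1 stands next to the carbonyl carbon of the six-membered ring. C4-N9 goes from a triple to a double bond, and C8-C1 drops to a single bond in the product `O=C1CCC[C@]2(Cl)C=NO[C@H]12`, where a second ring is joined to the carbocycle along the latter bond.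

How high is the saddle point, and how does the product stand against the two starting molecules? A convention comes before any answer: what follows is electronic energy at B3LYP-D3(BJ)/def2-SVP in the gas phase wherever nothing else is named, with each barrier counted from the separated molecules. At the level of the optimised geometries the calculation finds a barrier in electronic energy above the separated molecules at B3LYP-D3(BJ)/def2-SVP in the gas phase that comes to 14.1 kcal/mol. For the product side it returns a reaction energy in electronic energy between the separate, relaxed molecules of the two sides at B3LYP-D3(BJ)/def2-SVP in the gas phase that comes to -32.4 kcal/mol.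

What is the part of the dispersion term in that barrier? Here at B3LYP-D3(BJ)/def2-SVP, in electronic energy, the D3(BJ) dispersion term lowers the barrier, counted from the separated molecules, by 7.1 kcal/mol. On the same geometries, single points yield a barrier in electronic energy above the separated molecules at B3LYP/def2-SVP//B3LYP-D3(BJ)/def2-SVP in the gas phase that comes to 21.3 kcal/mol. The companion value for the whole step is a reaction energy in electronic energy between the separate, relaxed molecules of the two sides at B3LYP/def2-SVP//B3LYP-D3(BJ)/def2-SVP in the gas phase that comes to -25.6 kcal/mol.

What does the other basis set in the series give, still with no dispersion term? On those geometries the answer is a barrier in electronic energy above the separated molecules at B3LYP/6-31G(d)//B3LYP-D3(BJ)/def2-SVP in the gas phase that comes to 19.3 kcal/mol. As for the shift, set against B3LYP-D3(BJ)/def2-SVP, B3LYP/6-31G(d)//B3LYP-D3(BJ)/def2-SVP raises the barrier, counted from the separated molecules, by 5.2 kcal/mol, both in electronic energy in the gas phase. The step as a whole comes with a reaction energy in electronic energy between the separate, relaxed molecules of the two sides at B3LYP/6-31G(d)//B3LYP-D3(BJ)/def2-SVP in the gas phase that comes to -30.4 kcal/mol.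

What does the remaining level in the series give for the same structures? The step as a whole has a reaction energy in electronic energy between the separate, relaxed molecules of the two sides at PBE0-D3(BJ)/def2-TZVP//B3LYP-D3(BJ)/def2-SVP in the gas phase that comes to -35.9 kcal/mol. For the saddle point, again on the same geometries, there is a barrier in electronic energy above the separated molecules at PBE0-D3(BJ)/def2-TZVP//B3LYP-D3(BJ)/def2-SVP in the gas phase that comes to 16.6 kcal/mol. Against the geometry's own level, set against B3LYP-D3(BJ)/def2-SVP, PBE0-D3(BJ)/def2-TZVP//B3LYP-D3(BJ)/def2-SVP raises the barrier, counted from the separated molecules, by 2.5 kcal/mol, both in electronic energy in the gas phase.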